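Reading this as someone who makes molecules, I look at the groups around the reacting atoms in `CC(C)O[C:8](=[CH2:3])[CH2:4][S@@:7](C)=[O:9]`. C8 is the middle carbon of a three-carbon chain and carries an isopropoxy group through its ether oxygen. C3 is a bare methylene end, joined to C8 by the double bond. C4 is also a methylene, joined to C8 by a single bond and, on its other side, to the sulfur S7. S7 bears a methyl group and the oxygen O9, which is drawn doubly bonded to it, and the drawing marks a defined configuration at this sulfur. The product is drawn as `CC(C)O[C:8]([CH2:3][O:9][S:7]C)=[CH2:4]`.

The step drawn here, read from left to right, is a [2,3]-sigmatropic rearrangement of an allylic sulfoxide or selenoxide (the Mislow-Evans type).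

One molecule goes in and one comes out, with the same atoms on both sides. The C3-O9 bond forms and the C4-S7 bond breaks. Within the carbon chain, C8-C4 rises to a double bond and C3-C8 drops to a single bond. Between sulfur and oxygen, S7-O9 drops to a single bond. At the saddle point the reacting atoms form a ring of five atoms: C3, C8, C4, S7 and O9. New in the product are the link from C3 through O9 to S7 and the methylene end at C4. S7 now bears the methyl group and O9, and the drawing marks no configuration there. C8 still carries the isopropoxy group, now on a double bond to C4.

The geometries come from B3LYP-D3(BJ)/def2-SVP; the barriers, electronic energies in the gas phase, count from the reactant at its lowest located minimum. This step's barrier reads 32.4 kcal/mol at M06-2X/def2-TZVP and 33.0 kcal/mol at ωB97M-V/def2-TZVP, a move by +0.6 kcal/mol. Of its class 114 steps are computed alike: for them that move has a median of +0.5 kcal/mol, and eight of ten lie between -0.2 kcal/mol and +1.0 kcal/mol: this step lies inside that span. A small median move, +0.5 kcal/mol: what counts on a next step of this class computed alike is the allowance, 0.7 kcal/mol around the barrier at M06-2X/def2-TZVP with the median added: it held in eight of ten or more of these steps. For this step the sum is 32.9 kcal/mol and the barrier at ωB97M-V/def2-TZVP 33.0 kcal/mol: 0.1 kcal/mol apart, within the allowance; taken as it is, the barrier at M06-2X/def2-TZVP misses that at ωB97M-V/def2-TZVP by 0.6 kcal/mol; this step is one of the 114 steps counted.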